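In `C[C:7](C)(/[CH:4]=[CH:3]/C(=O)C(F)(F)F)[O:5][C:9](C(F)(F)F)=[NH:8]>>C[C:7](C)=[CH:4][C@H:3](C(=O)C(F)(F)F)[NH:8][C:9](C(F)(F)F)=[O:5]`, C7 bears two methyl groups and is joined to O5 and to the alkene carbon C4. C3, the other alkene carbon, carries a carbonyl group with a trifluoromethyl group on it. C9 carries a further trifluoromethyl group and is joined to O5 and, by a double bond, to N8, which bears one hydrogen. The step drawn here, read from left to right, is a [3,3]-sigmatropic rearrangement of an allylic imidate to an amide (the Overman type). N8-C3 forms and O5-C7 breaks in the same step. C9-O5 rises to a double bond, N8-C9 drops to a single bond, C7-C4 rises to a double bond and C4-C3 drops to a single bond. The reacting atoms form a ring of six atoms at the transition state, in a chair.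

The forecaster reasoned that the tertiary allylic carbon C7 could tolerate considerable positive charge, so O5-C7 should break ahead of the formation of N8-C3. The forecaster mistakenly pictured C3 as an electron-poor alkene end that should welcome N8 much like a conjugate addition; C3 is the enone's α carbon, and the electrophilic end is the β carbon, C4. The forecaster expected the tertiary centre and, on that mistaken premise, the C3 end of the alkene to lower the barrier, while the trifluoromethyl group on C9 should weaken N8 as a nucleophile only somewhat. With the tertiary cation and the imidate anion still bound within the chair, the step should run in a single stage with no intermediate. The forecaster judged that the driving force from the amide and the more substituted alkene should make the transition state central.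

By bond order is meant the Wiberg bond order in the IAO basis. Energies are given in electronic energy at B3LYP-D3(BJ)/def2-SVP in the gas phase and a barrier is counted from the minimum at the reactant end of the path, unless something else is named. The bonds to look at on the path are O5-C7 and N8-C3. The point at 27% of the stretch of the path in which the bonds change has an electronic energy at B3LYP-D3(BJ)/def2-SVP in the gas phase of 24.9 kcal/mol above the minimum at the reactant end of the path, with 2.48 Å for N8-C3 (bond order 0.09), 1.89 Å for O5-C7 (0.49).

Where does the transition state lie? The blind forecast that the transition state would be central holds: early or late is judged here by the bond orders: on average the two forming and breaking bonds have come 49% of their way at the transition state (early under 40%, late over 60%), which makes it central; the place on the way, in per cent of the stretch, is a second measure. 47% of the stretch of the path in which the bonds change lies before the transition state.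

How high is the saddle point? The calculation gives a 36.1 kcal/mol barrier at ωB97M-V/def2-TZVP//B3LYP-D3(BJ)/def2-SVP in the gas phase, in electronic energy, above the minimum at the reactant end of the path. Beside it stands a 28.0 kcal/mol barrier at B3LYP-D3(BJ)/def2-SVP in the gas phase, in electronic energy, above the minimum at the reactant end of the path. The blind forecast of 24.0 kcal/mol for the barrier in electronic energy above the minimum at the reactant end of the path at B3LYP-D3(BJ)/def2-SVP in the gas phase came out 4.0 kcal/mol too low.

Do O5-C7 and N8-C3 change together or one after the other? The blind forecast that O5-C7 would change before N8-C3 along the path holds: along the path O5-C7 changes before N8-C3. O5-C7 is half changed at 31% of the stretch of the path in which the bonds change, and N8-C3 is half changed at 67% of that stretch. The blind forecast that the path would run in one stage holds: the path runs in one stage.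

Next, N8 and C3 are the atoms to look at. The point at 99% of the stretch of the path in which the bonds change has an electronic energy at B3LYP-D3(BJ)/def2-SVP in the gas phase of 9.2 kcal/mol above the minimum at the reactant end of the path, with 1.56 Å for N8-C3 (bond order 0.87), 2.54 Å for O5-C7 (0.02). From the point at 99% of that stretch the energy has 22.4 kcal/mol yet to fall to the minimum at the product end of the path. The step has a reaction energy of -13.2 kcal/mol at B3LYP-D3(BJ)/def2-SVP in the gas phase, in electronic energy, between the minima at the two ends of the path.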